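For this step, how far along its path does the saddle point lie, and where does that place the step among others of its class?

In `CCOC(=O)[C@H:5]([CH:6]=[CH2:2])[O:7][C:1]#[N:9]>>CCOC(=O)/[CH:5]=[CH:6]/[CH2:2][N:9]=[C:1]=[O:7]`, C5 of the reactant carries the ethyl ester group, one hydrogen, the vinyl group made up of C6 and C2, and O7 of the cyanate group. The carbonyl carbon of the ester is bonded directly to C5, so the ester group sits on a reacting atom. C5 is also the one tetrahedral stereocentre of the reactant. C6 bears one hydrogen, and C2 is a terminal methylene end with two hydrogens and no other group. In the cyanate group, C1 is bonded to O7 and to N9 and bears nothing else, and N9 is a terminal atom bonded to C1 alone.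

The step drawn here, read from left to right, is a [3,3]-sigmatropic rearrangement of an allylic cyanate or thiocyanate to an isocyanate or isothiocyanate.

The six reacting atoms fall into two units of three: C5, C6 and C2 on the carbon side, O7, C1 and N9 on the heteroatom side. The two units are joined through O7-C5 in the reactant and through N9-C2 in the product. N9-C2 forms, between the terminal nitrogen and the methylene end. O7-C5 breaks, at the carbon that bears the ester group. One bond thus forms and one breaks, in the same step. Within the carbon unit, C5-C6 rises to a double bond and C6-C2 drops to a single bond. Within the heteroatom unit, C1-O7 rises to a double bond and N9-C1 drops from a triple to a double bond.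

The product `CCOC(=O)/[CH:5]=[CH:6]/[CH2:2][N:9]=[C:1]=[O:7]` therefore carries an isocyanate group made up of N9, C1 and O7, attached through N9 to the methylene carbon C2. C5 now bears the ester group and one hydrogen and is double-bonded to C6, so the carbonyl carbon of the ester is attached directly to the new double bond. The ethyl ester group itself comes through unchanged. At the saddle point, the reacting atoms C5, C6, C2, N9, C1 and O7 form a ring of six atoms.

Counted from the minimum at the reactant end of the path, the energies are electronic, at B3LYP-D3(BJ)/def2-SVP in the gas phase; how far a bond has come is measured by the share made of its change in Wiberg bond order from end to end of the path. The barrier comes to 10.9 kcal/mol, the reaction energy to -37.8 kcal/mol. The saddle point in numbers: N9-C2 2.55 Å (bond order 0.14) and O7-C5 1.97 Å (bond order 0.39). On the mean the two forming and breaking bonds have come 34% of their way at the saddle point; the 162 steps of its class computed alike show a median of 38%, eight of ten between 34% and 41%: this step lies at the lower edge of that span. Up to a reaction energy of -29.8 kcal/mol, their median, these steps make up the more downhill half, with saddle points at a median of 36%; the other half at 40%: in this class the bonds have come less far at the saddle points of the more downhill steps; this step is of the more downhill half. Beside two other classes computed alike, from the most downhill on, each with its median reaction energy and the median of how far the bonds have come at its saddle points: 118 steps of the kind a 1,3-dipolar cycloaddition of a nitrile oxide to an alkyne: -76.2 kcal/mol, 18%; this step's own class, 162 steps: -29.8 kcal/mol, 38%; 46 steps of the kind a 1,3-shift of a silyl group from nitrogen to oxygen: +9.2 kcal/mol, 51%.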